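`C/[N:8]=[N+:9](\C)[N-:5]C.C1[CH:1]=[CH:6]1`

What has to happen for the bonds N8-C1 and N5-C6 to be made, and which bonds are broken, in `C/[N:8]=[N+:9](\C)[N-:5]C.C1[CH:1]=[CH:6]1>>C[N:8]1[N:9](C)[N:5](C)[C@H:6]2C[C@@H:1]12`?

As drawn, from left to right, this step is a 1,3-dipolar cycloaddition of an azimine to an alkene.

The azimine `C/[N:8]=[N+:9](\C)[N-:5]C` is a chain of three nitrogens with a methyl group on each of N8, N9 and N5. N8 is doubly bonded to N9, N9 bears the formal positive charge and N5 the formal negative charge. The alkene `[CH:6]1=[CH:1]C1` is cyclopropene: C1 and C6 each carry one hydrogen, and both are bonded to the methylene group of the three-membered ring. N8-C1 forms and N5-C6 forms, joining the ends of the chain to the two alkene carbons. N8-N9 drops to a single bond, and C1-C6 drops to a single bond; no atom leaves its partner. In the product `C[N:8]1[C@@H:1]2C[C@@H:6]2[N:5](C)[N:9]1C` all three nitrogens are neutral, and a ring of five atoms shares C1-C6 with the three-membered ring. The saddle point is endo.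

Barriers are heights above the separated molecules; the structures are the gas-phase ones throughout, and a solvent model is laid on them in single-point calculations; the level is B3LYP-D3(BJ)/def2-SVP throughout, and the kind of energy is electronic.

For this step a barrier of 8.4 kcal/mol in the gas phase stands beside one of 9.5 kcal/mol in a conductor-like polarizable continuum model of toluene, a shift of +1.1 kcal/mol with the change of medium.

In the class as counted, 203 steps, this change of medium moves the barrier by +2.3 kcal/mol in the median; +1.0 kcal/mol to +3.5 kcal/mol covers eight of ten steps; this step, itself counted, lies within that span.

Turning to a further step of this class, the barrier in the gas phase plus 2.3 kcal/mol serves as the estimate of the one in the conductor-like model of toluene; that estimate has a margin of 1.3 kcal/mol (so far does the span reach from its median); the margin takes up the spread of the shift: how near a continuum model comes to a real solvent is another matter; more than half of the median shift is margin here (1.3 kcal/mol of 2.3 kcal/mol): the direction carries to a further step, the size much less so.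

With this step's own numbers the rule reads 8.4 kcal/mol plus 2.3 kcal/mol, or 10.7 kcal/mol, beside 9.5 kcal/mol computed in the conductor-like model of toluene, and that leaves 1.2 kcal/mol, inside the margin; the barrier in the gas phase, left as it is, lies 1.1 kcal/mol from the value computed in the conductor-like model of toluene: nearer than the rule's estimate.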